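In the reactant `CO[C:5]([O:9][CH2:7][C:3](C1CCCC1)=[CH2:1])=[S:2]`, C5 carries a methoxy group, a double bond to S2 and a single bond to O9. O9 is bonded to the methylene carbon C7, and C7 to C3, which bears a cyclopentyl group and a double bond to the terminal methylene carbon C1. The product as drawn is `CO[C:5](=[O:9])[S:2][CH2:1][C:3](C1CCCC1)=[CH2:7]`. As drawn, from left to right, this step is a concerted [3,3] rearrangement of an O-allylic thiono compound to the S-allylic thiolo compound. The new S2-C1 bond forms at the terminal carbon, and the O9-C7 bond breaks at the methylene carbon that held the oxygen. At C5, S2-C5 drops to a single bond and C5-O9 rises to a double bond. Along the carbon chain, C3-C1 drops to a single bond and C7-C3 rises to a double bond. C5 now bears the carbonyl oxygen O9, the methoxy group and S2, C1 is a methylene carbon between S2 and C3, and C7 is the terminal methylene carbon. At the saddle point, S2, C5, O9, C7, C3 and C1 form a ring of six atoms, lying roughly as in the chair form of cyclohexane. Both barriers are electronic energies in the gas phase, counted from the reactant at its lowest located minimum, on geometries from B3LYP-D3(BJ)/def2-SVP. This step's barrier reads 33.9 kcal/mol at M06-2X/def2-TZVP and 32.0 kcal/mol at ωB97M-V/def2-TZVP, a move by -1.9 kcal/mol. Eight of ten of the 201 steps of its class computed alike show a move between -1.5 kcal/mol and -0.6 kcal/mol, with a median of -1.1 kcal/mol: this step lies under the lower end of that span. Take the barrier at M06-2X/def2-TZVP of a next step computed alike and add the median of its class; the barrier at ωB97M-V/def2-TZVP should lie within 0.5 kcal/mol of that: the sum lay that near in eight of ten or more of the steps counted. If nothing is added, this step's barrier at M06-2X/def2-TZVP is 1.9 kcal/mol off the one at ωB97M-V/def2-TZVP; adding the median gives 32.8 kcal/mol and leaves 0.8 kcal/mol: outside the allowance. This step is itself among the 201 steps counted.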